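`C/[N+:1]([CH2-:6])=[CH:2]/C.CC(=O)O[CH:9]=[CH2:5]`

What does one group on C2 do to the barrier of this ring closure, and to the two new bonds? The reaction as drawn for the methyl member is `C/[N+:1]([CH2-:6])=[CH:2]/C.CC(=O)O[CH:9]=[CH2:5]>>CC(=O)O[C@H:9]1[CH2:6][N:1](C)[C@H:2](C)[CH2:5]1`. The acetyl member differs in one place: its dipole is `[CH2-:6]/[N+:1](C)=[CH:2]\[C:4](C)=O`, with an acetyl group on C2 where the methyl group stood, and the alkene `[CH2:5]=[CH:9]OC(C)=O` stays as it was. That place matters to the question. C2 is itself a reacting atom: C2-C5 forms there, and C6-C9 forms at the methylene end of the dipole. Two things have to be known. Does the barrier respond to the change at all, and in which direction? And does the response appear at the bond on C2, or at the bond at the other end?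

Energies need a convention: unless something else is named, an energy here is an electronic energy at ωB97M-V/def2-TZVP on geometries from B3LYP-D3(BJ)/def2-SVP in the gas phase and a barrier is counted from the separated molecules. For the barrier itself, from the methyl member to the acetyl member the barrier in electronic energy above the separated molecules at ωB97M-V/def2-TZVP//B3LYP-D3(BJ)/def2-SVP in the gas phase goes up by 4.5 kcal/mol, from 0.8 kcal/mol to 5.3 kcal/mol.

That is one number per member. What has to be known next is how the bonds stand at each transition state, and for that a measure is needed: by bond order is meant the Wiberg bond order in the IAO basis, at B3LYP-D3(BJ)/def2-SVP. Has C2-C5, the bond on the carbon that carries the group, moved between the members? The two members are about the same in the C2-C5 distance and the share of its change in bond order that C2-C5 has made, all at the transition state. And C6-C9, at the other end of the dipole? C6-C9 at the transition state of the methyl member, 2.44 Å, is longer than that bond at the transition state of the acetyl member, 2.19 Å, and the share of its change in bond order that C6-C9 has made at the transition state of the acetyl member, 38%, is larger than that at the transition state of the methyl member, 25%.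

How do the two bonds stand within each member? For the methyl member, at the transition state of the methyl member, C6-C9 and C2-C5 are about equally far along. The acetyl member has its own pair of distances: C2-C5 at the transition state of the acetyl member, 2.48 Å, is longer than C6-C9, 2.19 Å. Where on the path do these structures lie? The transition state is early in both members.

Each step ends in a five-membered ring, `CC(=O)O[C@@H]1C[C@@H](C)N(C)C1` for methyl and `CC(=O)O[C@@H]1C[C@@H](C(C)=O)N(C)C1` for acetyl. How do the two ends compare? The reaction energy in electronic energy between the separate, relaxed molecules of the two sides at ωB97M-V/def2-TZVP//B3LYP-D3(BJ)/def2-SVP in the gas phase for the acetyl member, -57.8 kcal/mol, is higher than that for the methyl member, -73.6 kcal/mol.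

Does the C6-C9 distance at the transition state go along with the barrier here?

In this pair the lower barrier in electronic energy above the separated molecules at ωB97M-V/def2-TZVP//B3LYP-D3(BJ)/def2-SVP in the gas phase goes with the longer C6-C9 distance at the transition state.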